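`Fc1cccc([C@@H:8]2[CH2:1][C@@H:11]3[CH:10]=[CH:4][C@H:5]2[CH:3]=[CH:2]3)c1>>Fc1cccc([CH:8]=[CH2:1])c1.[cH:11]1[cH:10][cH:4][cH:5][cH:3][cH:2]1`

`N#CC[C@@H:8]1[CH2:1][C@H:11]2[CH:10]=[CH:4][C@@H:5]1[CH:3]=[CH:2]2>>N#CC[CH:8]=[CH2:1].[cH:11]1[cH:10][cH:4][cH:5][cH:3][cH:2]1`

The pair shown is made of two reactions of a single class: each time, from left to right as drawn, a retro-Diels-Alder loss of an alkene from a bicyclooctadiene to an arene.

One thing differs between the two drawings: C8 carries a 3-fluorophenyl group in the 3-fluorophenyl member and a cyanomethyl group in the cyanomethyl member. Left-hand side, both members: one bicyclic molecule with bridgeheads C11 and C5. Three two-carbon bridges join them: C10-C4 and C3-C2, each drawn double, and C1-C8, drawn single. Right-hand side, both members: two separate molecules, benzene from C11, C10, C4, C5, C3 and C2, and an alkene from C8 and C1. Two bonds break: C11-C1 and C5-C8. C8-C1 rises to a double bond. C11-C10, C11-C2, C4-C5 and C5-C3 gain double-bond character in the benzene ring.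

The varied group sits directly on C8 on the left, an atom that loses its bond to C5 and gains double-bond character toward C1. On the right it sits on C8 of the alkene, at the double bond. In the 3-fluorophenyl member, C8 is bonded to a ring carbon of the aryl group, and the fluorine stands meta to that carbon. In the cyanomethyl member, C8 is bonded to a methylene carbon, and the cyano group hangs on that methylene.

Which member has the lower, that is the more negative, reaction energy is said only for differences above 1.0 kcal/mol; a reaction energy is, for both members, the difference between the separate, relaxed molecules of the two sides, left-hand side subtracted from right-hand side; neither the kind of energy nor the medium changes: each number is an electronic reaction energy in the gas phase; the structures of reactants and products were optimised once, at B3LYP-D3(BJ)/def2-SVP, and both levels use them.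

Taken at B3LYP-D3(BJ)/def2-SVP, the reaction energy is -8.6 kcal/mol in the 3-fluorophenyl member's case and -3.9 kcal/mol in the cyanomethyl member's; the difference comes to 4.7 kcal/mol, and the lower value belongs to the 3-fluorophenyl member.

At ωB97M-V/def2-TZVP, -2.8 kcal/mol is computed as the reaction energy of the 3-fluorophenyl member, 0.6 kcal/mol as that of the cyanomethyl member: a difference of 3.4 kcal/mol, and the 3-fluorophenyl member lies lower.

The cyanomethyl member's reaction energy less the 3-fluorophenyl member's equals the energy of an exchange on paper, in which the cyanomethyl member's reaction runs forwards and the 3-fluorophenyl member's backwards.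

As the level changes, the 3-fluorophenyl member's reaction energy shifts by +5.8 kcal/mol, the cyanomethyl member's by +4.5 kcal/mol; with its sign, the difference is +4.7 kcal/mol before and +3.4 kcal/mol after the change, 1.3 kcal/mol apart.

For 130 counted pairs from 110 reactions of the class, a pair's difference changes by a median of 0.3 kcal/mol, against 4.4 kcal/mol for a reaction energy alone, both as sizes; in eight pairs out of ten the change is 0.8 kcal/mol or less; 70 pairs can be ranked at B3LYP-D3(BJ)/def2-SVP, and at ωB97M-V/def2-TZVP the ranking is unchanged in 57, reversed in none and lost, as too close, in 13; this pair was itself counted for the class.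

In the case of one more pair from this class, the difference at B3LYP-D3(BJ)/def2-SVP is kept as the estimate at ωB97M-V/def2-TZVP, with 0.8 kcal/mol either way covering eight cases out of ten; of the 70 ranked pairs the ranking survives in 57; for a single reaction energy the median shift is 4.4 kcal/mol: at least twice a difference's 0.3 kcal/mol; the 0.8 kcal/mol reflects how the differences scatter, not how accurate either level is.

This pair's own difference changes by 1.3 kcal/mol between the two settings, outside the rule's 0.8 kcal/mol; the ranking is the same both times: the 3-fluorophenyl member lies lower at B3LYP-D3(BJ)/def2-SVP and at ωB97M-V/def2-TZVP.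

How often such an estimate holds was counted on some computed cases of the class; for further cases it may hold less often.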